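The bonds to be made and broken can be read from the labelled reaction, `N#Cc1cccc([C:5]#[N+:6][O-:1])c1.COC(=O)[C:9]#[C:7]C(F)(F)F>>COC(=O)[c:9]1[c:5](-c2cccc(C#N)c2)[n:6][o:1][c:7]1C(F)(F)F`. Two bonds have to be made, C5-C9 and O1-C7, and none has to be broken outright. The nitrile oxide `N#Cc1cccc([C:5]#[N+:6][O-:1])c1` carries the chain C5, N6, O1, with a triple bond C5-N6, a formal positive charge on N6 and a formal negative charge on O1. C5 stands directly on a benzene ring, and a cyano group is attached meta to it on that ring. The alkyne `COC(=O)[C:9]#[C:7]C(F)(F)F` has its triple bond between C9 and C7; C9 bears the ester group and C7 the trifluoromethyl group. Joining each end of the chain to one alkyne carbon closes a ring. Two pairings are open, and the drawn product shows the one that joins C5 to C9 and O1 to C7. In `COC(=O)[c:9]1[c:5](-c2cccc(C#N)c2)[n:6][o:1][c:7]1C(F)(F)F` the ring runs from C9 to C5, N6, O1, C7 and back to C9, five atoms in all. The benzene ring now stands on C5, the ester group on C9 and the trifluoromethyl group on C7, which is bonded to O1. The formal charges on N6 and O1 are gone, and C5-N6 and C9-C7 are drawn as ring bonds, no longer triple. N6 and O1 stay joined as neighbours in the ring. The cyano group and the ester group come through as drawn. At the saddle point between these structures the reacting atoms form a ring of five atoms. How high does that saddle point stand?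

Each number in a solvent rests on single points at the gas-phase geometries, in electronic energy at B3LYP-D3(BJ)/def2-SVP, and is set against the gas phase; the barrier is counted from the complex of the two partners; up to 0.5 kcal/mol counts as about the same. For this ring closure the calculation finds a barrier of 13.4 kcal/mol in the gas phase. The conductor-like model lowers the barrier by 0.2 kcal/mol in acetonitrile and lowers it by 0.1 kcal/mol in toluene: both count as about the same as in the gas phase. The cyano group on the benzene ring stands outside the reacting atoms. SMD raises the barrier by 0.2 kcal/mol in acetonitrile and raises it by 0.5 kcal/mol in toluene: both count as about the same as in the gas phase. For toluene SMD leaves the barrier 0.6 kcal/mol above the conductor-like model's, the larger of the two gaps between the models. By charge is meant the IAO charge. The labelled atoms are C5, N6 and O1 of the nitrile oxide and C7 and C9 of the alkyne as drawn; at them C5-C9 and O1-C7 form, while C5-N6, N6-O1 and C9-C7 change in bond order. The labelled atoms bear about as much charge, whatever its sign, at the transition state as at the reactant end of the path. In every 100 steps computed alike whose labelled atoms bear about as much charge, signs aside, at the transition state, acetonitrile in the conductor-like model lowers the barrier in 51, raises it in 16 and leaves it about the same in 33: this step belongs to the 33 with about the same barrier; in SMD acetonitrile leaves this step's barrier about the same.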